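The bonds to be broken and made carry their atom labels in the step as drawn: `O=C[C:4]1=[C:6](c2ccccc2)[CH2:3][N:9]=[N:8][CH2:5]1>>O=C[C:4]([C:6](c1ccccc1)=[CH2:3])=[CH2:5].[N:9]#[N:8]`. The step drawn here, read from left to right, is a retro-Diels-Alder loss of dinitrogen from a 3,6-dihydropyridazine to a diene. The reactant holds a six-membered ring of C4, C6, C3, N9, N8 and C5, with one double bond between N8 and N9 and another between C4 and C6. C4 carries a formyl group and C6 carries a phenyl group. C3 and C5 are methylene carbons, each joined to one ring nitrogen atom. Two bonds break, C3-N9 and C5-N8, and these two breaks release N8 and N9 from the ring as one molecule of dinitrogen. No new bond joins atoms that were apart in the ring. C3-C6 rises to a double bond, and C4-C5 rises to a double bond. C6-C4 drops to a single bond, and it becomes the central link of the open-chain diene, whose two terminal carbons are C3 and C5. N8-N9 rises to a triple bond. A barrier is counted from the reactant at its lowest located minimum; the level is B3LYP-D3(BJ)/def2-SVP throughout, and the kind of energy is electronic; every structure stays as optimised in the gas phase; a solvent model changes the energy alone. The barrier of this step is 10.7 kcal/mol in the gas phase, 13.0 kcal/mol in a conductor-like polarizable continuum model of acetonitrile; the shift with the change of medium is +2.3 kcal/mol. Taking the 345 counted steps of the class together, the shift of the barrier has +1.9 kcal/mol as its median and +0.8 kcal/mol to +2.3 kcal/mol as the span of eight in ten; this step, itself counted, lies at the upper edge of that span. For a further step that belongs to this class, add 1.9 kcal/mol to its barrier in the gas phase to estimate the one in the conductor-like model of acetonitrile, in most cases within 1.1 kcal/mol, the span's greatest distance from the median; the margin speaks of the shift alone and leaves open whether the continuum model is right; the margin of this class is larger than half of its median shift (1.1 kcal/mol against 1.9 kcal/mol): in eight of ten counted steps the barrier shifts the same way, by +0.8 kcal/mol at one end and +2.3 kcal/mol at the other. Carried out on this step, the rule gives 10.7 kcal/mol plus 1.9 kcal/mol, that is 12.6 kcal/mol; the calculation in the conductor-like model of acetonitrile gives 13.0 kcal/mol; the two lie 0.4 kcal/mol apart, inside the margin; with nothing added the gap would be 2.3 kcal/mol.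

How often such an estimate holds was counted on some computed cases of the class; for further cases it may hold less often.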